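A: Start with what the forecaster could see. It had the drawn structures, `[CH3:9][C:8]#[C:6][CH2:7]N1CC1` going to `C=C=C=CN1CC1` and `[H][H]`, the list of bonds that change, the method and the medium. It had no energy, no length and no bond order from the calculation.

B: And the drawing itself says what?

A: C7 carries the aziridine nitrogen and H7. C9 is the methyl carbon at the other end of the alkyne and carries H9. C9-H9 breaks, C7-H7 breaks, and H9-H7 forms. The four-carbon chain ends as three cumulated double bonds, and the reacting atoms form a ring of six atoms at the transition state.

B: How did the forecaster get from that to a barrier?

A: The forecaster reasoned that the two hydrogens would have to meet across a linear alkyne. It thought the chain should bend considerably to let them meet. The forecaster argued that two strong bonds from carbon to hydrogen would have to be given up with poor overlap between the two hydrogens. It expected the nitrogen lone pair to ease the cost only slightly.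

B: And the position of the transition state?

A: The forecaster judged that the cumulene would be much less stable than the alkyne, and that the new dihydrogen bond would repay only part of the cost. It inferred that the transition state should lie toward the product side. The forecaster pictured the breaking bonds as largely gone and expected the hydrogens to be close to their final separation.

B: Then the geometry comes ahead of the energy. What separates the two hydrogens at the saddle point?

A: The optimised structure has an H9-H7 distance of 0.97 Å at the transition state, against an H9-H7 distance of 0.76 Å at the product end of the path. On that distance, the blind forecast of 0.95 Å for H9-H7 at the transition state came out 0.02 Å too short, which counts as a hit.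

B: Next the bond on the carbon beside nitrogen.

A: It starts from a C7-H7 distance of 1.10 Å at the reactant end of the path and the saddle point shows a C7-H7 distance of 1.59 Å at the transition state. The forecast of 1.52 Å for C7-H7 came out 0.07 Å too short, which counts as a hit.

B: Does the methyl end look any different?

A: C9-H9 at the transition state, 1.59 Å, and C7-H7, 1.59 Å, are about the same. As for the course of the path, along the path C9-H9 and C7-H7 change together, and the path has a single stage.

B: Lengths are one measure. How far have the bonds come electronically?

A: A convention before that: by bond order is meant the Wiberg bond order in the IAO basis, by charge the IAO charge, at B3LYP-D3(BJ)/def2-SVP. In that measure H9-H7 stands at 54% of its change in bond order at the transition state, and C7-H7 stands at 60% of its change in bond order. For the methyl end, C9-H9 stands at 61% of its change in bond order.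

B: And as one figure?

A: On average the three forming and breaking bonds stand at 58% of their change in bond order. The calculation also finds a synchronicity of 0.96 at the transition state. That brings up the place of the saddle point on the path: the blind forecast that the transition state would be late does not hold: the transition state is central.

B: What does the carbon chain do meanwhile?

A: Along the chain there is C9-C8 with a bond order of 1.48 at the transition state, C8-C6 with a bond order of 2.33 and C6-C7 with a bond order of 1.35.

B: Now the energies. Under which convention?

A: The level is ωB97M-V/def2-TZVP//B3LYP-D3(BJ)/def2-SVP in the gas phase and the energies are given in electronic energy, unless something else is named; a barrier is counted from the minimum at the reactant end of the path. The two ends of the path are linked by a reaction energy in electronic energy between the minima at the two ends of the path at ωB97M-V/def2-TZVP//B3LYP-D3(BJ)/def2-SVP in the gas phase that comes to 42.9 kcal/mol.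

B: How high is the climb?

A: The step has an 86.0 kcal/mol barrier in electronic energy above the minimum at the reactant end of the path at ωB97M-V/def2-TZVP//B3LYP-D3(BJ)/def2-SVP in the gas phase. Regarding that height, the blind forecast of 90.0 kcal/mol for the barrier in electronic energy above the minimum at the reactant end of the path at ωB97M-V/def2-TZVP//B3LYP-D3(BJ)/def2-SVP in the gas phase came out 4.0 kcal/mol too high.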